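How high is the barrier when a fluoroaryl group passes from boron to palladium on a cationic centre that already holds a heteroaryl group? The step in question is this one: `[Pd+:1](<-[OH:2][B-:4]1([c:5]2ccc(F)cc2)OCCO1)(<-[P:6](C(C)C)(C(C)C)C(C)C)[c:3]1cc2c(nc1)n(c(-c1cccnc1N)n2)-c1ccc(cc1)C(C)(C)C>>[Pd:1](<-[OH:2][B:4]1OCCO1)([c:3]1cnc2n(c(nc2c1)-c1c(nccc1)N)-c1ccc(cc1)C(C)(C)C)(<-[P:6](C(C)C)(C(C)C)C(C)C)[c:5]1ccc(cc1)F`. What happens here is the transmetalation of an aryl boronate to palladium. The palladium Pd1 carries three drawn ligands: the fused pyridine-imidazole heteroaryl through C3, the phosphorus P6, and the hydroxyl oxygen O2. The phosphine is triisopropylphosphine, bound through P6. That oxygen is bonded in turn to B4, which also holds the para-fluorophenyl ring through C5 and two oxygens of a five-membered ethylene glycol ring. The drawing leaves it out, but C5 bridges B4 and Pd1 from the start. The heteroaryl on C3 carries a tert-butylphenyl group on one ring nitrogen and an aminopyridine on the carbon between the nitrogens of its five-membered ring. The source of the structures and energies is a neural network potential, OrbMol v2.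

The forecaster read palladium as a square-planar cation with a weak contact to C5, already opposite P6, and judged that no ligand had to leave and no site had to open. The step looked like a simple slide of C5 from boron to palladium through a four-membered ring of Pd1, O2, B4 and C5. The electron-rich boronate, an aryl group only mildly deactivated by its fluorine, the small glycol ring whose oxygens supported the emerging three-coordinate boron, and the electrophilic cationic metal all seemed to argue for an easy transfer. Against these the forecaster weighed the strong phosphine donor across from the entering carbon, the strain of the ring, the turn the aryl ring had to make as its pi face became a sigma bond, and the isopropyl groups in its way. The heteroaryl on C3 was taken for a spectator, and O2 was assumed to stay bound throughout. On that balance the forecaster settled on a moderate barrier and a saddle point somewhat early to central, with the forming bond still a little stretched and the breaking bond only partly gone.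

Only this step of the coupling was computed, starting from the bound boronate. The bond Pd1-C5 is completed, and C5-B4 is lost. Gas-phase electronic energy is meant, counted from the first minimum, unless said otherwise. The computation gives a barrier of 12.4 kcal/mol in electronic energy and a barrier of 11.7 kcal/mol in free energy at 298 K, low modes treated after Grimme. The path was traced from one starting conformer. The forecast of 12.0 kcal/mol for the barrier in electronic energy came out 0.4 kcal/mol too low. The end minus the start is 0.0 kcal/mol in electronic energy, too little to call one the lower; in free energy at 298 K the end lies at -0.9 kcal/mol against the start. The potential aims to copy ωB97M-V in def2-TZVPD.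

The geometry follows, beginning with the forming bond. Pd1-C5 is 2.36 Å at the start, 2.14 Å in the transition structure and 2.04 Å at the end. The guess of 2.24 Å for the forming bond at the transition state ended up 0.10 Å too long. The breaking bond gives the other half of the account. At the start C5-B4 is 1.64 Å, at the transition state 2.02 Å. The guess for the breaking bond at the saddle point, 1.82 Å, was 0.20 Å too short. At the start the angle Pd1-C5-B4 is 85°, at the saddle point 75°. At the start the total of the angles between the oxygens at B4 is 324°, at the transition state 342°, at the end 360°. Around the metal, the remaining ligands complete the picture. At the transition state the four atoms on Pd1 pair off, C5 across from P6 and O2 across from C3. The angle P6-Pd1-C5 is 175° at the transition state and 178° at the end. At the transition state Pd1-P6 is 2.32 Å; it is 2.25 Å at the start and 2.39 Å at the end. At the start Pd1-O2 is 2.13 Å, at the saddle point 2.17 Å.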